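Question: what path does the reaction `C[CH:7]=[O:6].C/[CH:5]=[C:1](\C)N>>C[C@H:7]1[O:6][C@@H:5](C)[C@:1]1(C)N` take, how high is its barrier, and where does its transition state lie?

Answer: at the reactant end stand the two partners as drawn. One partner, `C[CH:7]=[O:6]`, has a double bond between C7 and O6, and C7 also carries a methyl group and a hydrogen. The other partner, `C/[CH:5]=[C:1](\C)N`, has a double bond between C1 and C5. Here C5 carries a methyl group and a hydrogen, and C1 carries a methyl group and an amino group.

In the drawn product, `C[C@@H:5]1[O:6][C@H:7](C)[C@@:1]1(C)N`, a ring of four atoms runs from C1 to C7, on to O6, on to C5 and back to C1: three carbons and one oxygen. The amino group and a methyl group stay on C1, and one methyl group stays on each of C5 and C7.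

Setting the two sides of the reaction against each other gives the list of changes. Two bonds form, C1-C7 and C5-O6. C1-C5 drops to a single bond, and C7-O6 drops to a single bond. Each of the four atoms C1, C5, O6 and C7 takes part in two of these four changes.

Four questions are open. How high is the transition state? Where on the path does it lie? At what point of the path does each new bond reach half of its change? Does the path run in one stage or in several?

Unless something else is named, an energy here is an electronic energy at B3LYP-D3(BJ)/def2-SVP in the gas phase, and a barrier is counted from the complex of the two partners. Charges are IAO charges and bond orders are Wiberg bond orders in the IAO basis.

Where does the transition state lie? The transition state lies at 46% of the stretch of the path in which the bonds change, and judged by how far the bond changes have come, the transition state is central.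

The reacting atoms form a ring of four atoms at this saddle point, and the two new bonds across that ring are what there is to look at. 46% into the stretch of the path in which the bonds change, the electronic energy at B3LYP-D3(BJ)/def2-SVP in the gas phase stands at 63.5 kcal/mol above the complex of the two partners; C1-C7 is 1.89 Å long (bond order 0.50), C5-O6 is 2.12 Å long (0.31).

How high is the climb? The calculation finds a barrier in electronic energy above the complex of the two partners at B3LYP-D3(BJ)/def2-SVP in the gas phase that comes to 63.5 kcal/mol. Beside it stands a barrier in electronic energy above the complex of the two partners at ωB97M-V/def2-TZVP//B3LYP-D3(BJ)/def2-SVP in the gas phase that comes to 61.7 kcal/mol.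

Now the two new bonds along the path. C1-C7 reaches half of its change at 44% of the stretch of the path in which the bonds change, and C5-O6 reaches half of its change at 53% of that stretch.

And the number of stages? The path runs in one stage.

The next place to look at the same ring lies close to the far end of the stretch. 96% into the stretch of the path in which the bonds change, the electronic energy at B3LYP-D3(BJ)/def2-SVP in the gas phase stands at 21.8 kcal/mol above the complex of the two partners; C1-C7 is 1.59 Å long (bond order 0.92), C5-O6 is 1.72 Å long (0.84). The point at 96% of that stretch is not the path's end: its energy stands 20.9 kcal/mol above the minimum at the product end of the path. The calculation gives a reaction energy of 0.9 kcal/mol in electronic energy between the minima at the two ends of the path at B3LYP-D3(BJ)/def2-SVP in the gas phase. B3LYP-D3(BJ)/def2-SVP puts this step's reaction energy too high: on the same geometries ωB97M-V/def2-TZVP gives -4.2 kcal/mol. In electronic energy the step is therefore downhill, not uphill.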